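The methoxy member as drawn: `CO[C:3]1=[CH:8][CH:2]=[CH:7][CH2:9][S:4](=O)(=O)[CH2:10]1>>CO[C:3](/[CH:8]=[CH:2]\[CH:7]=[CH2:9])=[CH2:10].O=[S:4]=O`

The trifluoromethyl member as drawn: `O=[S:4]1(=O)[CH2:9][CH:7]=[CH:2][CH:8]=[C:3](C(F)(F)F)[CH2:10]1>>O=[S:4]=O.FC(F)(F)[C:3](/[CH:8]=[CH:2]\[CH:7]=[CH2:9])=[CH2:10]`

Read from left to right, both reactions drawn here are of one class: each is a cheletropic loss of sulfur dioxide from a 2,7-dihydrothiepine 1,1-dioxide to a hexa-1,3,5-triene whose middle double bond is cis along the chain.

The single change: C3 carries a methoxy group in the methoxy member and a trifluoromethyl group in the trifluoromethyl member, and everything else in the two drawings is the same. Each reactant is a seven-membered ring of six carbons and one sulfur, and the sulfur bears two oxygens. Going round by the labels: S4, C9, C7, C2, C8, C3, C10, back to S4. Drawn double in the ring are C7-C2 and C8-C3; C9 and C10 are the methylene carbons on sulfur. For both members C9-S4 and C10-S4 break, and no new bond joins two atoms that were apart. C9-C7, C2-C8 and C3-C10 each rise to a double bond; C7-C2 and C8-C3 each drop to a single bond. Where the group sits: on C3, which has no bond to S4. C3 is bonded to C10, so the group stands next to an atom that loses its bond to sulfur. Products for both: sulfur dioxide, and an open chain of six carbons running C10, C3, C8, C2, C7, C9, with methylene ends at C10 and C9 and the changed group still on C3.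

The geometries come from B3LYP-D3(BJ)/def2-SVP for both kinds of energy, the harmonic frequencies from the same level; every barrier below is computed at B3LYP-D3(BJ)/def2-SVP in the gas phase; at 1.0 kcal/mol or less a gap counts as too close to call; a barrier means, for both members, the height above the reactant at its lowest located minimum; 298.15 K and 1 atm, ideal gas, are the conditions of the free energies.

The barriers in electronic energy are 17.4 kcal/mol for the methoxy member and 20.7 kcal/mol for the trifluoromethyl member; the methoxy member's is the lower by 3.3 kcal/mol.

In free energy the calculation gives 14.6 kcal/mol for the methoxy member and 16.6 kcal/mol for the trifluoromethyl member, a gap of 2.0 kcal/mol with the methoxy member as the lower.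

The barriers move by -2.8 kcal/mol for the methoxy member and by -4.1 kcal/mol for the trifluoromethyl member between electronic energy and free energy; with its sign, as the trifluoromethyl member's barrier less the methoxy member's, the gap reads +3.3 kcal/mol and then +2.0 kcal/mol: a move of 1.3 kcal/mol.

For the 128 pairs counted in this class, which 92 reactions make up, the same change of the kind of energy moves a barrier by 4.3 kcal/mol in the median and a pair's gap by 0.4 kcal/mol, sizes without sign; eight of ten gaps move by 0.8 kcal/mol or less; the order that is called in electronic energy, in 67 pairs, stands in free energy in 53, is turned round in none and is too close to call in 14; this pair is one of those counted.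

Where a further pair of the class comes in, the gap in electronic energy carries over to free energy as it is, within 0.8 kcal/mol in eight cases of ten; the barriers themselves move at least twice as far: 4.3 kcal/mol in the median against 0.4 kcal/mol; none of these numbers says how accurate the harmonic treatment is.

This pair's gap moves by 1.3 kcal/mol, beyond the allowance of 0.8 kcal/mol; and the order stands: the lower barrier is the methoxy member's in electronic energy and in free energy.

How often such an estimate holds was counted on some computed cases of the class; for further cases it may hold less often.

Outside that comparison, on the same geometries, the more reliable ωB97M-V/def2-TZVP gives electronic barriers of 34.6 kcal/mol for the methoxy member and 37.5 kcal/mol for the trifluoromethyl member.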